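Look at the board with me: `C/[CH:2]=[N:7]/N.[CH3:8][NH:3][NH2:4]>>[NH:3]=[CH2:8].C[CH:2]([NH:7]N)[NH2:4]`. The forecaster pictured a cyclic double transfer through a ring of six atoms. The reacting atoms are H8, C8, N3, N4, C2 and N7. Two bonds form and two break: C8-H8 and N3-N4 break, while H8-N7 and N4-C2 form. Meanwhile C2-N7 drops to a single bond, and C8-N3 rises to a double bond. One product is `[CH2:8]=[NH:3]`, with C8 joined to N3 by that double bond. The other is `C[CH:2]([NH2:4])[NH:7]N`, which holds N4 on C2 and the former H8 on N7. Partner A is `C/[CH:2]=[N:7]/N`, which bears C2 and N7, and partner B is `[CH3:8][NH:3][NH2:4]`, which bears H8, N3, N4 and C8.

What should such a transfer cost? The forecaster reasoned that moving a hydrogen and shifting an amino group at once would give poor orbital overlap. It reasoned that the forming and breaking bonds at N4 would both have to stay long across the ring. From that cost the forecaster guessed a value for the barrier.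

How long should the two bonds at N4 be at the top of the climb? The forecaster expected N3-N4 to be stretched beyond its normal length but unbroken, and it expected N4-C2 to be still long. The forecaster reasoned that bond breaking and bond forming would be comparably advanced, and it concluded that the transition state would be central.

Now open the calculation. Unless something else is named, an energy here is an electronic energy at ωB97M-V/def2-TZVP on geometries from B3LYP-D3(BJ)/def2-SVP in the gas phase, and a barrier is counted from the separated molecules. How high is the climb? The barrier in electronic energy above the separated molecules in the gas phase, always with the saddle point and the minima on both sides as optimised at B3LYP-D3(BJ)/def2-SVP, comes to 53.3 kcal/mol at B3LYP-D3(BJ)/def2-SVP, 55.9 kcal/mol at M06-2X/def2-TZVP and 55.8 kcal/mol at ωB97M-V/def2-TZVP. The blind forecast of 45.0 kcal/mol for the barrier in electronic energy above the separated molecules at ωB97M-V/def2-TZVP//B3LYP-D3(BJ)/def2-SVP in the gas phase lies 10.8 kcal/mol under the calculated value. And the far side of the barrier? The step as a whole comes to a -15.8 kcal/mol reaction energy in electronic energy between the separate, relaxed molecules of the two sides at ωB97M-V/def2-TZVP//B3LYP-D3(BJ)/def2-SVP in the gas phase.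

What does each partner pay to take up its shape at the saddle point? The electronic distortion energy of partner A at B3LYP-D3(BJ)/def2-SVP in the gas phase, 45.1 kcal/mol, is smaller than that of partner B, 50.2 kcal/mol. Next to those two costs stands an electronic interaction energy of -41.9 kcal/mol between the two distorted partners at the transition state at B3LYP-D3(BJ)/def2-SVP in the gas phase.

Let us go to the geometry, one bond at a time. What about the new bond at C2? The path takes it to N4-C2 measuring 1.48 Å at the product end of the path, and the saddle point shows N4-C2 measuring 1.56 Å at the transition state. The forecast of 1.95 Å for N4-C2 is 0.39 Å longer than the calculated value.

Now look at the bond that gives way. Partner B enters with N3-N4 measuring 1.42 Å at the reactant end of the path, and the saddle point shows N3-N4 measuring 1.47 Å at the transition state. The forecast of 1.85 Å for N3-N4 is 0.38 Å longer than the calculated value.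

And the hydrogen in flight? On the carbon side you begin from C8-H8 measuring 1.10 Å at the reactant end of the path, and the saddle point has C8-H8 measuring 1.58 Å at the transition state. On the nitrogen side you compare H8-N7 measuring 1.20 Å with H8-N7 measuring 1.02 Å at the product end of the path.

Lengths alone leave you guessing at how far each bond has come, so turn to the electrons. Charges are IAO charges and bond orders are Wiberg bond orders in the IAO basis, at B3LYP-D3(BJ)/def2-SVP. The bond order of N4-C2 at the transition state, 0.83, is larger than that of H8-N7, 0.55, and the bond order of C8-H8 at the transition state, 0.37, is smaller than that of N3-N4, 0.94. Around the ring, the other two bonds show a C2-N7 bond order of 1.10 at the transition state and a C8-N3 bond order of 1.02.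

Which pair of frontier orbitals lies nearer in energy? The gap from the HOMO of partner B to the LUMO of partner A at B3LYP-D3(BJ)/def2-SVP, 6.4 eV, is smaller than the gap from the HOMO of partner A to the LUMO of partner B at B3LYP-D3(BJ)/def2-SVP, 7.3 eV. Which way does charge move between the partners? Partner B has given up 0.14 e of charge at the transition state, and partner A has taken up 0.14 e of charge at the transition state. Watch two atoms of partner B in particular. N4 carries a charge of -0.46 e on N4 at the reactant end of the path and then a charge of -0.14 e on N4 at the transition state. Beside it you have C8, with a charge of -0.27 e on C8 at the reactant end of the path and then a charge of -0.54 e on C8 at the transition state.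

Now put the four bonds on one scale. N4-C2 has covered 85% of the way to its product bond order, and N3-N4 has covered 9% of the way to its product bond order. At N4, then, bond forming runs ahead of bond breaking, against the forecaster's guess that the two would be comparably advanced. For the hydrogen, H8-N7 has covered 61% of the way to its product bond order, and C8-H8 has covered 60% of the way to its product bond order. As for the sequence, along the path H8-N7 lags behind N4-C2, and along the path H8-N7 and C8-H8 change together. You can also set the hydrogen against the nitrogen bond: along the path C8-H8 changes before N3-N4.

Where does that leave the saddle point as a whole? On average the four forming and breaking bonds stand at 54% of their change in bond order at the transition state. The blind forecast that the transition state would be central holds: this is a central transition state.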